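In `C[C:3]#[C:1]C.Br[B:8](Br)[Br:4]>>C/[C:3](=[C:1](\C)[Br:4])[B:8](Br)Br`, the bonds to be made are C3-B8 and C1-Br4, and the bond to be broken is B8-Br4. The step drawn here, read from left to right, is a haloboration of an alkyne, boron and the halogen adding to one side over four centres. The left side holds two molecules. One is the alkyne `C[C:3]#[C:1]C`, whose inner atoms C1 and C3 share the triple bond, each carrying a methyl group. The other is boron tribromide, `Br[B:8](Br)[Br:4]`, in which B8 holds three bromine atoms, Br4 among them. The right side holds one molecule, the bromoalkenyl dibromoborane `C/[C:1]([Br:4])=[C:3](\C)[B:8](Br)Br`, in which C3-C1 drops to a double bond. C3 carries a methyl group and the boron atom with its two remaining bromines; C1 carries a methyl group and Br4. As drawn, the two methyl groups stand cis across C3-C1, and B8 and Br4 stand cis as well. A reaction energy is the difference between the separate, relaxed molecules of the two sides; the energies are electronic, in the gas phase; one set of geometries, optimised at B3LYP-D3(BJ)/def2-SVP, serves both levels. At B3LYP-D3(BJ)/def2-SVP this step's reaction energy is -19.8 kcal/mol; at B3LYP-D3(BJ)/def2-TZVP it is -17.6 kcal/mol: a shift of +2.2 kcal/mol. Within the class, over 62 counted steps, the median shift is +3.1 kcal/mol, with eight of ten between +2.4 kcal/mol and +4.0 kcal/mol; this step is among those counted and lies under that span. As to a further step of the class, add 3.1 kcal/mol to the value at B3LYP-D3(BJ)/def2-SVP, and the result estimates its reaction energy at B3LYP-D3(BJ)/def2-TZVP, with a margin of 0.9 kcal/mol, that span's farthest reach from its median; that margin is on the change of level alone. Worked on this step, -19.8 kcal/mol plus 3.1 kcal/mol makes -16.7 kcal/mol; the calculation at B3LYP-D3(BJ)/def2-TZVP has -17.6 kcal/mol; the difference, 0.9 kcal/mol, is inside the margin; since the margin is the span's longer side, a step beyond the end nearer the median can still lie inside it.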